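The ring in which the bonds change in `N/[N:6]=[CH:9]\N.C=[CH:5][NH:8]N>>C=[CH:5][N:6](N)[CH:9](N)[NH:8]N` holds four atoms at the saddle point: C5, N6, C9 and N8. C5 and N8 are bonded to each other in `C=[CH:5][NH:8]N`, where C5 belongs to a vinyl group and N8 carries an amino group. N6 and C9 are joined by a double bond in `N/[CH:9]=[N:6]\N`, and each of them carries an amino group. Two bonds form, N8-C9 and C5-N6. N8-C5 breaks, and C9-N6 drops to a single bond. The four atoms stand as an open chain in `C=[CH:5][N:6](N)[CH:9](N)[NH:8]N`: C5 on N6, N6 on C9, C9 on N8. C5 stays part of the vinyl group, and all three amino groups stay where they stand as drawn.

The saddle point and the minima on both sides were optimised at B3LYP-D3(BJ)/def2-SVP in the gas phase; every other level here is a single point on those geometries. How high is the barrier of this step at the level of the geometries? What do the single points give, and how far does each number lie from that first one?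

Unless something else is named, an energy here is an electronic energy at B3LYP-D3(BJ)/def2-SVP in the gas phase, and a barrier is counted from the separated molecules. For the step as drawn, the calculation gives a barrier in electronic energy above the separated molecules at B3LYP-D3(BJ)/def2-SVP in the gas phase that comes to 49.5 kcal/mol. The first single point yields a barrier in electronic energy above the separated molecules at B3LYP/def2-SVP//B3LYP-D3(BJ)/def2-SVP in the gas phase that comes to 56.7 kcal/mol. The second single point gives a barrier in electronic energy above the separated molecules at ωB97M-V/def2-TZVP//B3LYP-D3(BJ)/def2-SVP in the gas phase that comes to 52.1 kcal/mol.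

Each shift is now counted against the level of the geometries. The dispersion term comes in first: at B3LYP-D3(BJ)/def2-SVP, in electronic energy, the D3(BJ) dispersion term lowers the barrier, counted from the separated molecules, by 7.2 kcal/mol. For the second single point, in electronic energy in the gas phase, the change from B3LYP-D3(BJ)/def2-SVP to ωB97M-V/def2-TZVP//B3LYP-D3(BJ)/def2-SVP raises the barrier, counted from the separated molecules, by 2.6 kcal/mol.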